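Bonds to make in `CC[CH:2]=[N+:3]=[N-:9].CC(C)[C:5]#[C:1]C>>CC[C@@H:2]1[N:3]=[N:9][C:1](C)=[C:5]1C(C)C`: C2-C5 and N9-C1. Nothing breaks outright as drawn: C2-N3 drops to a single bond, and the triple bond C5-C1 ends up double. C2 carries the ethyl group and a hydrogen, C1 a methyl group, C5 the isopropyl group. In the drawn product, C2, N3, N9, C1 and C5 make up a ring of five atoms.

As drawn, from left to right, this step is a 1,3-dipolar cycloaddition of a diazo compound to an alkyne.

The saddle point, where the reacting atoms form a ring of five atoms, and the minima on both sides were optimised at B3LYP-D3(BJ)/def2-SVP in the gas phase; every other level below is a single point on those structures. Open questions for later me: how high is the barrier at the level that found these structures, how far does the number differ at the other levels, and what does the reaction energy come to at each?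

Convention for everything below: unless something else is named, barriers are counted from the separated molecules and given in electronic energy, in the gas phase, at B3LYP-D3(BJ)/def2-SVP. Starting with the level of the structures themselves, the calculation gives a barrier of 12.8 kcal/mol in electronic energy above the separated molecules at B3LYP-D3(BJ)/def2-SVP in the gas phase. Across the whole step stands a -54.8 kcal/mol reaction energy in electronic energy between the separate, relaxed molecules of the two sides at B3LYP-D3(BJ)/def2-SVP in the gas phase.

Now keep the functional and change the basis set: B3LYP-D3(BJ)/6-31G(d) is next. This single point puts the saddle point at a barrier of 11.4 kcal/mol in electronic energy above the separated molecules at B3LYP-D3(BJ)/6-31G(d)//B3LYP-D3(BJ)/def2-SVP in the gas phase. Going from B3LYP-D3(BJ)/def2-SVP to B3LYP-D3(BJ)/6-31G(d)//B3LYP-D3(BJ)/def2-SVP, in electronic energy in the gas phase, lowers the barrier, counted from the separated molecules, by 1.4 kcal/mol. The step as a whole comes to a -58.1 kcal/mol reaction energy in electronic energy between the separate, relaxed molecules of the two sides at B3LYP-D3(BJ)/6-31G(d)//B3LYP-D3(BJ)/def2-SVP in the gas phase.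

Now a different functional and a different basis set: M06-2X/def2-TZVP. Its single point yields a barrier of 18.2 kcal/mol in electronic energy above the separated molecules at M06-2X/def2-TZVP//B3LYP-D3(BJ)/def2-SVP in the gas phase. Going from B3LYP-D3(BJ)/def2-SVP to M06-2X/def2-TZVP//B3LYP-D3(BJ)/def2-SVP, in electronic energy in the gas phase, raises the barrier, counted from the separated molecules, by 5.4 kcal/mol. For the two ends of the step it yields a -52.1 kcal/mol reaction energy in electronic energy between the separate, relaxed molecules of the two sides at M06-2X/def2-TZVP//B3LYP-D3(BJ)/def2-SVP in the gas phase.

Two levels are left, ωB97M-V/def2-TZVP and ωB97X-D/6-311+G(d,p), taken one at a time. The former brings a barrier of 16.3 kcal/mol in electronic energy above the separated molecules at ωB97M-V/def2-TZVP//B3LYP-D3(BJ)/def2-SVP in the gas phase. Going from B3LYP-D3(BJ)/def2-SVP to ωB97M-V/def2-TZVP//B3LYP-D3(BJ)/def2-SVP, in electronic energy in the gas phase, raises the barrier, counted from the separated molecules, by 3.5 kcal/mol. Its figure for the whole step is a -57.6 kcal/mol reaction energy in electronic energy between the separate, relaxed molecules of the two sides at ωB97M-V/def2-TZVP//B3LYP-D3(BJ)/def2-SVP in the gas phase.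

The latter brings a barrier of 16.4 kcal/mol in electronic energy above the separated molecules at ωB97X-D/6-311+G(d,p)//B3LYP-D3(BJ)/def2-SVP in the gas phase. Its figure for the whole step is a -58.9 kcal/mol reaction energy in electronic energy between the separate, relaxed molecules of the two sides at ωB97X-D/6-311+G(d,p)//B3LYP-D3(BJ)/def2-SVP in the gas phase. Going from B3LYP-D3(BJ)/def2-SVP to ωB97X-D/6-311+G(d,p)//B3LYP-D3(BJ)/def2-SVP, in electronic energy in the gas phase, raises the barrier, counted from the separated molecules, by 3.6 kcal/mol.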